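What can be read off the drawing before anything is computed? Take the methyl member as drawn: `c1ccc([C:7]#[N+:4][S-:8])cc1.C/[CH:5]=[CH:9]/C>>C[C@H:5]1[C:7](c2ccccc2)=[N:4][S:8][C@@H:9]1C`. C7 carries a phenyl ring and is joined to N4, and N4 is joined to S8. The alkene carbons C5 and C9 each carry one hydrogen and one methyl group. Two bonds form, C7-C5 and S8-C9, C7-N4 drops from a triple to a double bond, and C5-C9 drops to a single bond. The product as drawn holds a five-membered ring.

What is changed in the second member? Only the alkene, now `C/[CH:5]=[CH:9]/CC#N`. The methyl group on C9 has become a cyanomethyl group, and C5 keeps its methyl group. The change therefore sits on an atom that takes on a new bond, with the cyano group itself one methylene away from C9.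

What should such a change do? The forecaster reasoned that the cyano group would pull electron density out of the alkene through the methylene. It expected this to lower the alkene's empty orbital and strengthen that orbital's interaction with the filled orbital of the dipole. The forecaster judged that the methylene would damp the effect. It assumed that the two alkenes would be nearly alike at their reacting carbons. The forecaster expected the cyanomethyl member to have the lower barrier, and it guessed the size of the gap as well.

Unless something else is named, barriers are counted from the separated molecules and given in electronic energy, in the gas phase, at ωB97M-V/def2-TZVP//B3LYP-D3(BJ)/def2-SVP. The blind forecast that the cyanomethyl member would have the lower barrier holds: the barrier in electronic energy above the separated molecules at ωB97M-V/def2-TZVP//B3LYP-D3(BJ)/def2-SVP in the gas phase for the cyanomethyl member, 8.2 kcal/mol, is lower than that for the methyl member, 11.4 kcal/mol. On the size of the gap, the blind forecast of 1.3 kcal/mol for the gap by which the cyanomethyl member would lie below the other, both barriers taken in electronic energy above the separated molecules at ωB97M-V/def2-TZVP//B3LYP-D3(BJ)/def2-SVP in the gas phase, came out 1.9 kcal/mol too small, which counts as a hit. Between the two members, the barrier in electronic energy above the separated molecules at ωB97M-V/def2-TZVP//B3LYP-D3(BJ)/def2-SVP in the gas phase of the cyanomethyl member lies 3.2 kcal/mol below that of the methyl member. Does the order hang on the method? The barrier in electronic energy above the separated molecules at B3LYP-D3(BJ)/def2-SVP in the gas phase for the methyl member, 6.6 kcal/mol, is higher than that for the cyanomethyl member, 4.1 kcal/mol.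

What has to be known next is the shape of each transition state. The charges are IAO charges and the bond orders are of Wiberg's kind, in the IAO basis, at B3LYP-D3(BJ)/def2-SVP. The group stands on C9. The bond to ask about next is S8-C9. S8-C9 at the transition state of the methyl member, 2.78 Å, is longer than that bond at the transition state of the cyanomethyl member, 2.67 Å. What of the other new bond, at the methyl-bearing carbon? C7-C5 at the transition state of the cyanomethyl member, 2.17 Å, is shorter than that bond at the transition state of the methyl member, 2.24 Å. Where on the path do these structures stand? The transition state is early in both members.

Bond lengths say nothing about charge, so the reacting carbons need a look of their own. The methyl member has a charge of 0.10 e on C7 at the transition state of the methyl member and a charge of -0.11 e on C9. The cyanomethyl member has a charge of 0.12 e on C7 at the transition state of the cyanomethyl member and a charge of -0.13 e on C9. That leaves S8 and C5. The two members are about the same in the charge on S8 and the charge on C5, all at the transition state.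

Where does the step end? The reaction energy in electronic energy between the separate, relaxed molecules of the two sides at ωB97M-V/def2-TZVP//B3LYP-D3(BJ)/def2-SVP in the gas phase for the methyl member, -51.7 kcal/mol, and that for the cyanomethyl member, -52.2 kcal/mol, are about the same.

Does the S8-C9 distance at the transition state go along with the barrier in this pair?

In this pair the lower barrier in electronic energy above the separated molecules at ωB97M-V/def2-TZVP//B3LYP-D3(BJ)/def2-SVP in the gas phase goes with the shorter S8-C9 distance at the transition state.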